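Which bonds change in `C[C:6](=O)[C@:4]1(C)[CH:8]=[CH:7][C:9](C(F)(F)F)=[CH:5]1>>C[C:6](=O)[C@H:8]1[C:4](C)=[CH:5][C:9](C(F)(F)F)=[CH:7]1`, and what does the calculation give for the barrier of this step?

C6-C8 has to form and C6-C4 has to break. As drawn, from left to right, this step is a [1,5]-sigmatropic shift of an acyl group around a cyclopentadiene ring.

The reactant `C[C:6](=O)[C@:4]1(C)[CH:8]=[CH:7][C:9](C(F)(F)F)=[CH:5]1` has a five-membered carbon ring made up of C4, C8, C7, C9 and C5. C4 is the one saturated ring atom. It is bonded to C8 and C5 in the ring, and it bears a methyl group and the acetyl group, whose carbonyl carbon is C6. C4 is a stereocentre, drawn with a defined configuration. The two ring double bonds are C8-C7 and C9-C5, and the single bond C7-C9 joins them. C8, C7 and C5 each carry one hydrogen, and C9 carries the trifluoromethyl group. On one side of C4 therefore stands the double bond with hydrogen on both of its carbons, and on the other side stands the double bond that holds the trifluoromethyl group. C6 is the reacting atom of the acetyl group: its oxygen and its methyl group are bonded to it on both sides of the arrow.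

Around the ring, C4-C5 rises to a double bond and C7-C9 rises to a double bond, while C8-C7 drops to a single bond and C9-C5 drops to a single bond. In the product `C[C:6](=O)[C@H:8]1[C:4](C)=[CH:5][C:9](C(F)(F)F)=[CH:7]1`, the saturated ring atom is C8, a stereocentre that bears the acetyl group and a hydrogen. C4 now bears its methyl group on the new C4-C5 double bond, and C9 bears the trifluoromethyl group on the new C7-C9 double bond.

Barriers from the reactant at its lowest located minimum, in electronic energy, in the gas phase, on geometries optimised at B3LYP-D3(BJ)/def2-SVP. From B3LYP-D3(BJ)/def2-SVP to B3LYP-D3(BJ)/def2-TZVP this step's barrier goes from 17.4 kcal/mol to 18.6 kcal/mol: by +1.2 kcal/mol. For that change the class's median is +0.3 kcal/mol over 136 steps computed alike; eight of ten lie between -0.4 kcal/mol and +0.8 kcal/mol; this step lies over the upper end of that span. A small median move, +0.3 kcal/mol: what counts on a next step of this class computed alike is the allowance, 0.7 kcal/mol around the barrier at B3LYP-D3(BJ)/def2-SVP with the median added: it held in eight of ten or more of these steps. For this step the sum did not come within the allowance: 17.7 kcal/mol, 0.9 kcal/mol from its barrier at B3LYP-D3(BJ)/def2-TZVP; taken as it is, the barrier at B3LYP-D3(BJ)/def2-SVP misses that at B3LYP-D3(BJ)/def2-TZVP by 1.2 kcal/mol; this step is one of the 136 steps counted.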